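`COC(=O)C[C:1]([C-:2](C#N)[N+:6](C)=[CH2:8])=[O:5]`

Start with the drawing. C2 carries the cyano group and a formal minus charge, and it has two neighbours in the chain: N6 on one side, the carbonyl carbon C1 on the other. N6 carries a methyl group and a formal plus charge, and it is double-bonded to the methylene carbon C8, which holds two hydrogens. C1 is double-bonded to O5 and also holds a methylene arm that ends in the methyl ester group. So the chain to follow runs O5, C1, C2, N6, C8, with a reactive end on each side.

The whole step: `COC(=O)C[C:1]([C-:2](C#N)[N+:6](C)=[CH2:8])=[O:5]>>COC(=O)C[C:1]1=[C:2](C#N)[N:6](C)[CH2:8][O:5]1`.

As drawn, from left to right, this step is a ring closure of an acyl azomethine ylide to a 4-oxazoline.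

One new bond is drawn, and it joins the two ends of that chain: C8-O5 forms. The drawn product holds a five-membered ring. Reading the two sides against each other, C2-C1 rises to a double bond, N6-C8 drops to a single bond, and C1-O5 drops to a single bond. No bond breaks as drawn. The formal charges on C2 and N6 are gone on the right-hand side. There the cyano group still sits on C2, the methyl group still sits on N6, and the arm with the ester group still sits on C1.

Two conventions for everything below. Unless something else is named, an energy here is an electronic energy at B3LYP-D3(BJ)/def2-SVP in the gas phase, and a barrier is counted from the minimum at the reactant end of the path. The charges are IAO charges and the bond orders are of Wiberg's kind, in the IAO basis.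

C8 and O5 are the atoms to watch along the path. Where does the transition state lie? The transition state lies at 50% of the stretch of the path in which the bonds change. Looking at the C8-O5 contact there, at 50% of the stretch of the path in which the bonds change the electronic energy at B3LYP-D3(BJ)/def2-SVP in the gas phase is 9.1 kcal/mol above the minimum at the reactant end of the path, with C8-O5 at 2.00 Å (bond order 0.39).

How high is the barrier? In the calculation the step has a barrier of 9.1 kcal/mol in electronic energy above the minimum at the reactant end of the path at B3LYP-D3(BJ)/def2-SVP in the gas phase. Beside it stands a barrier of 7.3 kcal/mol in electronic energy above the minimum at the reactant end of the path at ωB97M-V/def2-TZVP//B3LYP-D3(BJ)/def2-SVP in the gas phase.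

How far has the bond change come at the transition state? Judged by how far the bond change has come at the transition state, 37% (under 40% early, over 60% late), the transition state is early; the per cent of the stretch says where it lies on the way, which is another measure. Where along the stretch does C8-O5 reach half of its change? C8-O5 reaches half of its change at 61% of the stretch of the path in which the bonds change. The path has a single stage.

One more look at C8-O5 along the path: at 97% of the stretch of the path in which the bonds change the electronic energy at B3LYP-D3(BJ)/def2-SVP in the gas phase is 0.5 kcal/mol above the minimum at the reactant end of the path, with C8-O5 at 1.52 Å (bond order 0.83).

The point at 97% of that stretch is not the path's end: its energy stands 2.1 kcal/mol above the minimum at the product end of the path. The step has a reaction energy in electronic energy between the minima at the two ends of the path at B3LYP-D3(BJ)/def2-SVP in the gas phase that comes to -1.6 kcal/mol.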